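Which bonds have to be made and broken in `[BH3-:8][NH3+:7].c1cc(C[CH:4]=[O:6])co1>>[BH2:8][NH2:7].c1cc(C[CH2:4][OH:6])co1`, and what stands at the reacting atoms? As drawn, from left to right, this step is a transfer of two hydrogens from an amine borane to a carbonyl group.

H7-O6 and H8-C4 have to form, and H7-N7 and B8-H8 have to break. H7 passes from nitrogen to oxygen, and H8 passes from boron to carbon. C4-O6 drops to a single bond. B8-N7 is drawn as a single bond on both sides.

The amine borane `[BH3-:8][NH3+:7]` holds one boron and one nitrogen, joined by B8-N7. B8 bears three hydrogens, H8 among them, and carries a formal negative charge. N7 bears three hydrogens, H7 among them, and carries a formal positive charge. H8 and H7 thus stand on adjacent atoms, and the molecule as a whole is neutral.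

The aldehyde `[O:6]=[CH:4]Cc1ccoc1` has C4 as its carbonyl carbon, which bears one hydrogen, the double bond to O6 and a methylene group. O6 bears no hydrogen and is joined to C4 alone. The methylene group links C4 to a furan ring, a five-membered ring of four carbons and one oxygen, at a ring carbon separated from the ring oxygen by one other ring carbon. The methylene group and the furan ring carry no labels, and none of their bonds changes as drawn.

Among the products, `[BH2:8][NH2:7]` is drawn without formal charges, with two hydrogens on B8 and two on N7. `[OH:6][CH2:4]Cc1ccoc1` is a primary alcohol: C4 now bears the former H8, and O6 bears the former H7.

Geometries from B3LYP-D3(BJ)/def2-SVP; on them electronic energies in the gas phase, barriers from the complex of the two partners. The two molecules first bind to a complex that lies 13.2 kcal/mol below them at B3LYP-D3(BJ)/def2-SVP; the saddle point lies above that complex and 3.7 kcal/mol below the separated molecules: hence the barriers here count from the complex. Keep basis-set superposition in mind: with a double-zeta basis, partners that sit close use each other's basis functions, so the complex and the saddle point both come out a few kcal/mol too low relative to the separated molecules. Between B3LYP-D3(BJ)/def2-SVP and B3LYP-D3(BJ)/def2-TZVP this step's barrier moves by +1.6 kcal/mol: from 9.5 kcal/mol to 11.1 kcal/mol. Eight of ten of the 155 steps of its class computed alike show a move between +0.7 kcal/mol and +1.9 kcal/mol, with a median of +1.4 kcal/mol: this step lies inside that span. In eight of ten or more of these steps the class's median, added to the barrier at B3LYP-D3(BJ)/def2-SVP, gave the barrier at B3LYP-D3(BJ)/def2-TZVP to within 0.7 kcal/mol: on a next step of the class computed alike allow for that much. For this step the sum is 10.9 kcal/mol and the barrier at B3LYP-D3(BJ)/def2-TZVP 11.1 kcal/mol: 0.2 kcal/mol apart, within the allowance; taken as it is, the barrier at B3LYP-D3(BJ)/def2-SVP misses that at B3LYP-D3(BJ)/def2-TZVP by 1.6 kcal/mol; this step is itself among the 155 steps counted.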